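We start with what sits on the reacting atoms in `C1CCC(/[CH:5]=[S+:2]/[O-:6])C1.FC(F)(F)[C:4]#[CH:1]>>FC(F)(F)[C:4]1=[CH:1][C@H:5](C2CCCC2)[S:2][O:6]1`. C5 carries a cyclopentyl ring and one hydrogen, and it is double-bonded to S2, which carries O6. S2 is drawn with a formal positive charge and O6 with a formal negative one. On the alkyne, C4 carries the trifluoromethyl group and C1 carries a hydrogen. On the right of the arrow, C5-C1 and O6-C4 are new bonds, and C5-S2 drops to a single bond. The product ring has five atoms: C1, C4, O6, S2 and C5.

The step drawn here, read from left to right, is a 1,3-dipolar cycloaddition of a sulfine (a thiocarbonyl oxide) to an alkyne.

The forecaster reasoned that the trifluoromethyl group should draw density from C4 and leave C1 as the electrophilic end of the alkyne. It reasoned that the sulfine carbon would be the nucleophilic end. The forecaster expected C5 to attack C1 and O6 to bond with C4, and it thought this pairing should ease the barrier. The forecaster thought an alkyne would be a stiffer partner than an alkene, and it expected the cyclopentyl group on C5 to add no great cost. For the reaction energy, the forecaster reasoned that two new sigma bonds would replace the carbon-sulfur pi bond and one alkyne pi bond. The forecaster argued that the weak sulfur-oxygen bond should offset part of this, and it expected the loss of the high-energy triple bond to outweigh that. It concluded that the step should run downhill.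

Now we turn to the calculation. Barriers are counted from the separated molecules; unless something else is named they are given in electronic energy, in the gas phase, at ωB97M-V/def2-TZVP//B3LYP-D3(BJ)/def2-SVP.

For the saddle point, the calculation finds a barrier of 19.4 kcal/mol in electronic energy above the separated molecules at ωB97M-V/def2-TZVP//B3LYP-D3(BJ)/def2-SVP in the gas phase. The blind forecast of 18.0 kcal/mol for the barrier in electronic energy above the separated molecules at ωB97M-V/def2-TZVP//B3LYP-D3(BJ)/def2-SVP in the gas phase lies 1.4 kcal/mol under the calculated value and counts as a hit.

Zero-point energy comes next on the board, and with it we write a barrier of 20.3 kcal/mol in electronic energy with zero-point energy above the separated molecules at ωB97M-V/def2-TZVP//B3LYP-D3(BJ)/def2-SVP in the gas phase. For enthalpy we note a barrier of 19.8 kcal/mol in enthalpy above the separated molecules at ωB97M-V/def2-TZVP//B3LYP-D3(BJ)/def2-SVP in the gas phase. Going from electronic energy to enthalpy at B3LYP-D3(BJ)/def2-SVP in the gas phase moves the barrier, counted from the separated molecules, by 0.4 kcal/mol, which counts as about the same.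

Now we turn to free energy. Going from electronic energy to free energy (harmonic, 1 atm) at B3LYP-D3(BJ)/def2-SVP in the gas phase raises the barrier, counted from the separated molecules, by 13.9 kcal/mol. The saddle point itself stands at a barrier of 33.2 kcal/mol in free energy (harmonic, 1 atm) above the separated molecules at ωB97M-V/def2-TZVP//B3LYP-D3(BJ)/def2-SVP in the gas phase. The low modes get their own treatment in a barrier of 33.8 kcal/mol in free energy (low modes after Grimme, 1 atm) above the separated molecules at ωB97M-V/def2-TZVP//B3LYP-D3(BJ)/def2-SVP in the gas phase.

The standard state says at which concentration or pressure each species is taken when its free energy is counted, and for dissolved molecules it is a fixed molar concentration. On that reference, the harmonic treatment gives a barrier of 31.4 kcal/mol in free energy (harmonic, 1 M) above the separated molecules at ωB97M-V/def2-TZVP//B3LYP-D3(BJ)/def2-SVP in the gas phase. The low-mode treatment on the same reference has a barrier of 31.9 kcal/mol in free energy (low modes after Grimme, 1 M) above the separated molecules at ωB97M-V/def2-TZVP//B3LYP-D3(BJ)/def2-SVP in the gas phase.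

That leaves the place where the step leads. The step ends with a reaction energy of -56.6 kcal/mol in electronic energy between the minima at the two ends of the path at ωB97M-V/def2-TZVP//B3LYP-D3(BJ)/def2-SVP in the gas phase. We also note a reaction energy of -57.6 kcal/mol in electronic energy between the separate, relaxed molecules of the two sides at ωB97M-V/def2-TZVP//B3LYP-D3(BJ)/def2-SVP in the gas phase. Our board carries a reaction energy of -66.6 kcal/mol in electronic energy between the minima at the two ends of the path at B3LYP-D3(BJ)/def2-SVP in the gas phase. The blind forecast of -38.0 kcal/mol for the reaction energy in electronic energy between the separate, relaxed molecules of the two sides at ωB97M-V/def2-TZVP//B3LYP-D3(BJ)/def2-SVP in the gas phase lies 19.6 kcal/mol over the calculated value.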